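`C=[C:2]([CH:6]=O)[C:3](=O)[O:7]N`

Which bonds have to be made and broken among C2, C3, C6 and O7 in `C=[C:2]([CH:6]=O)[C:3](=O)[O:7]N>>C=[C:2]=[C:3]=O.N[O:7][CH:6]=O`? The class of this step gathers steps that start from one molecule, drawn from two public data sets and recomputed alike, in each of which, as here, a carbon-oxygen bond forms, a carbon-carbon bond breaks, a carbon-oxygen bond breaks and a carbon-carbon single bond becomes a double bond. The sorting looks at the changing bonds and at which of them share an atom, at nothing beyond in the molecule; the members hold up to 10 non-hydrogen atoms.

What does the reactant carry at these atoms? It is one open-chain molecule built around C2. C2 bears a methylene end through a double bond, a formyl group through C6, and C3. C3 bears a carbonyl oxygen and O7, and O7 bears an amino group.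

Which bond forms? C6-O7 is the one new bond: the formyl carbon C6 binds O7, the oxygen that bears the amino group.

Which bonds break? C2-C6 breaks, and the formyl group leaves C2. C3-O7 breaks, and the oxygen with its amino group leaves C3. At the saddle point the reacting atoms C2, C3, O7 and C6 form a ring of four atoms.

What comes out? Two molecules form from the one. In the first, propadienone, C3-C2 rises to a double bond, and an unbroken chain of double bonds runs from the methylene end through C2 and C3 to the oxygen. In the second, C6 now bears O7 where it bore C2.

On geometries from B3LYP-D3(BJ)/def2-SVP throughout: electronic energies in the gas phase, with barriers from the minimum at the reactant end of the path. This step's barrier is 73.5 kcal/mol at M06-2X/def2-TZVP and 72.2 kcal/mol at ωB97M-V/def2-TZVP: it moves by -1.3 kcal/mol. Eight of ten of the 343 steps of its class computed alike show a move between -3.1 kcal/mol and -0.5 kcal/mol, with a median of -2.2 kcal/mol: this step lies inside that span. The barrier at ωB97M-V/def2-TZVP of a next step computed alike is estimated by its barrier at M06-2X/def2-TZVP with the class's median added, give or take 1.7 kcal/mol: eight of ten or more of the counted steps lay inside. With nothing added this step's barriers at M06-2X/def2-TZVP and at ωB97M-V/def2-TZVP lie 1.3 kcal/mol apart; once the median is added the distance is 0.9 kcal/mol (the sum: 71.3 kcal/mol): within the allowance. This step is itself among the 343 steps counted.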